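`C[SiH:9](C)[O:3]/[CH:4]=[CH:1]\[CH:6]=[N:2]\c1ccccc1>>C[SiH:9](C)[N:2](c1ccccc1)/[CH:6]=[CH:1]\[CH:4]=[O:3]`

`C/[N:2]=[CH:6]/[CH:1]=[CH:4]\[O:3][SiH:9](C)C>>C[N:2](/[CH:6]=[CH:1]\[CH:4]=[O:3])[SiH:9](C)C`

As drawn, from left to right, either reaction is a 1,5-shift of a silyl group from oxygen to nitrogen.

The single change between the two structures is the group on N2: a phenyl ring in the phenyl member, a methyl group in the methyl member. Each reactant is an open chain of five atoms, O3, C4, C1, C6 and N2, with one hydrogen on each of the three carbons. O3 carries the silyl group, and Si9 holds two methyl groups and one hydrogen. C4 and C1 are joined by a double bond, so O3 belongs to a silyl enol ether. C6 and N2 are joined by another double bond, so N2 is the nitrogen of an imine. In the shift, N2-Si9 forms and O3-Si9 breaks. Along the chain, C6-C1 rises to a double bond, C4-O3 rises to a double bond, N2-C6 drops to a single bond and C1-C4 drops to a single bond. The varied group sits directly on N2, an atom that gains a bond. Each product is an aldehyde with its carbonyl at C4 and O3, and its nitrogen N2 bears the silyl group and the varied group and is attached to the new double bond at C6.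

At 1.0 kcal/mol or less a gap counts as too close to call; every barrier below is an electronic energy at B3LYP-D3(BJ)/def2-SVP; the geometries come from the gas phase for both media; the two barriers have the same kind of zero: the reactant at its lowest located minimum. The phenyl member comes to a barrier of 7.0 kcal/mol in the gas phase, the methyl member to one of 3.6 kcal/mol; the methyl member's is the lower by 3.4 kcal/mol. The barriers in a conductor-like polarizable continuum model of acetonitrile are 6.2 kcal/mol for the phenyl member and 1.9 kcal/mol for the methyl member; the methyl member's is the lower by 4.3 kcal/mol. The barriers move by -0.8 kcal/mol for the phenyl member and by -1.7 kcal/mol for the methyl member between the gas phase and the conductor-like model of acetonitrile; the gap, the methyl member's barrier less the phenyl member's, goes from -3.4 kcal/mol to -4.3 kcal/mol: a move of 0.9 kcal/mol. Taking the counted pairs of the class together, 64 pairs of 57 reactions, the median size of a barrier's move is 1.1 kcal/mol, that of a gap's move 1.6 kcal/mol; 2.4 kcal/mol or less is the move of eight gaps in ten; 38 of the pairs have a gap that is called in the gas phase: in the conductor-like model of acetonitrile the order is kept in 30 of these, turned round in none and too close to call in 8; the class's count takes in this pair too. With a further pair of the class in view, take the gap in the gas phase as the estimate of the gap in the conductor-like model of acetonitrile, usually to within 2.4 kcal/mol; a single barrier moves no further here than a gap: 1.1 kcal/mol in the median against 1.6 kcal/mol; none of these numbers says how accurate the continuum model is. With 0.9 kcal/mol, the move of this pair's gap lies within the allowance of 2.4 kcal/mol; the order of the two holds, with the methyl member the lower in the gas phase as in the conductor-like model of acetonitrile.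

How often such an estimate holds was counted on some computed cases of the class; for further cases it may hold less often.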